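`[H]/N=[C:3](/N)[CH2:7][CH:5]=[O:2].C[OH:4]`

I start with the ring of six atoms in which the bonds change at the saddle point. I list its members: C3, C5, O2, H4 (the hydrogen that starts on the methanol oxygen), O4, C7. The two molecules are `[H]/N=[C:3](/N)[CH2:7][CH:5]=[O:2]` and `C[OH:4]`. The product is `[H]/N=[C:3](/N)[CH:5]([OH:2])[CH2:7][O:4]C`.

I go round bond by bond. In the reactant, C7 is the methylene carbon between the amidine carbon C3 and the aldehyde carbon C5. C7-C3 breaks. C5-C3 forms. So the amidine group shifts from one carbon to its neighbour. C7 now has an open place, and the methanol oxygen takes it: C7-O4 forms. Methanol gives up its hydrogen: O4-H4 breaks. The aldehyde oxygen picks it up: O2-H4 forms. C5-O2 drops to a single bond. I count three bonds that form and two that break, all in the same step. The bond between C5 and C7 stays.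

Now I need an energy, and a convention for it. For everything below, the level is B3LYP-D3(BJ)/def2-SVP in the gas phase and the energies are given in electronic energy, unless something else is named; a barrier is counted from the separated molecules.

How high is the saddle point at the level that found the geometries? The calculation gives a 56.8 kcal/mol barrier in electronic energy above the separated molecules at B3LYP-D3(BJ)/def2-SVP in the gas phase.

What do the other two levels say, as single points on the structures already optimised? For one of them the result is a 63.0 kcal/mol barrier in electronic energy above the separated molecules at M06-2X/def2-TZVP//B3LYP-D3(BJ)/def2-SVP in the gas phase. As for the shift, set against B3LYP-D3(BJ)/def2-SVP, M06-2X/def2-TZVP//B3LYP-D3(BJ)/def2-SVP raises the barrier, counted from the separated molecules, by 6.2 kcal/mol, both in electronic energy in the gas phase.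

Then the remaining level, for which I find a 62.8 kcal/mol barrier in electronic energy above the separated molecules at ωB97M-V/def2-TZVP//B3LYP-D3(BJ)/def2-SVP in the gas phase. Here, set against B3LYP-D3(BJ)/def2-SVP, ωB97M-V/def2-TZVP//B3LYP-D3(BJ)/def2-SVP raises the barrier, counted from the separated molecules, by 6.0 kcal/mol, both in electronic energy in the gas phase.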